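Which groups sit on the reacting atoms of `N#CCC[S:1][O:9][CH2:3][C:2]#[CH:4]>>N#CCC[S@:1]([CH:4]=[C:2]=[CH2:3])=[O:9]`? S1 carries a chain of two methylene groups that ends in a cyano group, and a single bond to O9. On its other side, O9 is bonded to the methylene carbon C3. C3 is joined to C2, one end of a carbon-carbon triple bond, and the other end of that bond, C4, bears one hydrogen. The chain and its cyano group lie outside the labelled atoms and stand unchanged on both sides of the arrow.

The step drawn here, read from left to right, is a [2,3]-sigmatropic rearrangement of a propargylic sulfenate to an allenyl sulfoxide.

Which bonds are made and which are lost? The reacting atoms run in the line S1, O9, C3, C2, C4, and the new bond joins the two ends of that line: C4-S1 forms. One bond breaks, C3-O9, in the same step. The remaining bonds of the line change only in order. C2-C3 rises to a double bond, O9-S1 rises to a double bond, and C4-C2 drops from a triple to a double bond.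

What do these atoms form at the saddle point? There, S1, O9, C3, C2 and C4 form a ring of five atoms.

What is new in the product? S1 now bears the chain, a double bond to O9 and a single bond to C4, and it is drawn with one defined configuration. O9 is bonded to S1 alone. C2 stands between two double bonds and bears no hydrogen. C4 keeps its one hydrogen, and C3 is a methylene end with two hydrogens, which completes the allenyl group on sulfur.

Electronic energies in the gas phase, barriers from the reactant at its lowest located minimum; both levels on geometries from B3LYP-D3(BJ)/def2-SVP.

The barrier of this step: 26.3 kcal/mol at M06-2X/def2-TZVP; 24.7 kcal/mol at ωB97M-V/def2-TZVP; the move, -1.6 kcal/mol.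

The class's own record, 66 steps computed alike: a median move of -1.8 kcal/mol, eight of ten from -2.5 kcal/mol to -1.5 kcal/mol: this step lies inside that span.

For a next step of this class computed alike: add the class's median to the barrier at M06-2X/def2-TZVP and allow for 0.7 kcal/mol: in eight of ten or more of these steps the sum lay that near the barrier at ωB97M-V/def2-TZVP.

For this step too the sum came within the allowance: 24.5 kcal/mol, 0.2 kcal/mol from its barrier at ωB97M-V/def2-TZVP; with nothing added the two barriers lie 1.6 kcal/mol apart; this step is one of the 66 steps counted.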